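`O=C1CC[N+:7](=[CH2:5])[N-:4]1.C1CC1[CH:6]=[CH2:1]>>O=C1CC[N:7]2[CH2:5][CH2:1][C@H:6](C3CC3)[N:4]12`

`O=C1CC[N+:7](=[CH2:5])[N-:4]1.C[CH:6]=[CH2:1]>>C[C@@H:6]1[N:4]2C(=O)CC[N:7]2[CH2:5][CH2:1]1`

As drawn, from left to right, either reaction is a 1,3-dipolar cycloaddition of an azomethine imine to an alkene.

The single change between the two structures is one group on the alkene: the cyclopropyl member carries a cyclopropyl ring where the methyl member carries a methyl group. Both members share one dipole, built into a five-membered ring that also holds a carbonyl group and two methylene groups. In this dipole, the methylene carbon C5 is doubly bonded to N7, which bears the formal positive charge; N4, bonded directly to N7, bears the formal negative charge and is attached to the carbonyl carbon. In each alkene, C1 is the methylene end and C6 the substituted carbon, and a double bond joins them. In both reactions two bonds form, C5-C1 and N4-C6. C5-N7 drops to a single bond, and C1-C6 drops to a single bond. The changed group stands on C6, an atom that gains a bond; in the cyclopropyl member it is attached through a ring carbon. Each product is a neutral bicyclic compound: two five-membered rings share a nitrogen-nitrogen bond, with the carbonyl group in one ring and the varied group in the other.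

The numbers compared are electronic energies at B3LYP-D3(BJ)/def2-SVP; the geometries come from the gas phase for both media; gaps of 1.0 kcal/mol or less are left uncalled; the two barriers have the same kind of zero: the separated molecules. For the cyclopropyl member the barrier in the gas phase is 2.1 kcal/mol, for the methyl member it is 4.7 kcal/mol: the two lie 2.6 kcal/mol apart, and the cyclopropyl member has the lower barrier. In a conductor-like polarizable continuum model of toluene one finds a barrier of 4.4 kcal/mol for the cyclopropyl member and of 6.8 kcal/mol for the methyl member: the cyclopropyl member has the lower barrier, by 2.4 kcal/mol. Going from the gas phase to the conductor-like model of toluene, the barrier of the cyclopropyl member moves by +2.3 kcal/mol, that of the methyl member by +2.1 kcal/mol; with its sign, as the methyl member's barrier less the cyclopropyl member's, the gap reads +2.6 kcal/mol and then +2.4 kcal/mol: a move of 0.2 kcal/mol. Over 94 counted pairs, made of 113 reactions of this class, a barrier's move has a median size of 2.1 kcal/mol, a gap's move one of 0.4 kcal/mol, and eight of ten gaps move by no more than 0.7 kcal/mol; of the 63 pairs with a called gap in the gas phase the order is the same in the conductor-like model of toluene for 63, the other way round for none and too close to call for none; this pair is one of those counted. Should a further pair of this class come up, the gap in the gas phase stands for the gap in the conductor-like model of toluene, give or take 0.7 kcal/mol in eight cases of ten; a single barrier is another matter: its median move, 2.1 kcal/mol, is at least twice the gap's, 0.4 kcal/mol; the 0.7 kcal/mol comes from the spread of the gaps' moves and says nothing of the error of the continuum model. The gap of this pair moves by 0.2 kcal/mol, which lies within the 0.7 kcal/mol that covers eight cases of ten; and the order stands: the lower barrier is the cyclopropyl member's in the gas phase and in the conductor-like model of toluene.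

How often such an estimate holds was counted on some computed cases of the class; for further cases it may hold less often.

The members are compared by their endo transition states, and the exo ones are left out.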